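The groups around the reacting atoms can be read straight off the drawing: `Cc1ccc([c:9](c1Br)[O-:6])-c1cc(-c2c(C)nn(c2Cl)-c2ccccc2)n2c(n1)c(/N=N/c1ccc(Cl)cc1)c(N)n2.[CH3:4][Br:3]>>c1(Cl)n(-c2ccccc2)nc(c1-c1n2nc(c(/N=N/c3ccc(Cl)cc3)c2nc(c1)-c1ccc(C)c(Br)[c:9]1[O:6][CH3:4])N)C.[Br-:3]`. O6 carries the negative charge and sits on the ring carbon C9. One neighbour of C9 bears a bromine, and the other bears a fused two-ring heterocycle. The ring holding C9 also has a methyl group, next to the carbon with the bromine. The fused rings in turn carry an amino group, a chlorophenyl group joined through a nitrogen-nitrogen double bond, and a pyrazole ring with chlorine, methyl and phenyl groups. On the other partner, C4 carries three hydrogens and Br3, and no other group.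

The change drawn is a displacement of halide from an alkyl halide by an aryloxide. O6-C4 forms, C4-Br3 breaks, and Br3 leaves as bromide. The ring bromine and the ring methyl group stay where they are. O6 keeps its bond to C9 on both sides, drawn single each time.

How long are the two reacting bonds at the transition state? The reactant side has C4-Br3 at 1.95 Å at the path's reactant end. The saddle point shows O6-C4 of length 2.00 Å and C4-Br3 at 2.41 Å at the saddle. On the product side there is an O6-C4 distance of 1.44 Å at the product end of the path.

Lengths are one measure, and bond orders are another. For those, bond orders (Wiberg) and charges were taken from GFN2-xTB. What bond orders do the two reacting bonds have at the saddle point? The structure has an O6-C4 bond order of 0.31 in the transition state, alongside a C4-Br3 bond order of 0.58. And the bond from the ring to O6, drawn the same on both sides? Here the calculation finds a C9-O6 bond order of 1.33.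

Which partner hands over charge? In the computed structure, the substrate has given up charge at the saddle point, and the bromomethane has taken up charge at the saddle point.

Now for the energy: the measure is gas-phase free energy (low modes after Grimme, 298 K, 1 atm), from the isolated molecules, unless said otherwise. Both energies and geometries were produced by OrbMol v2, which is a neural network potential. How high is the climb? The calculation comes to a barrier of 21.3 kcal/mol. And where does the step finish? The two sides differ by a reaction energy of 9.9 kcal/mol between the separated, relaxed molecules of both sides. The path started from a single initial conformer. The potential approximates ωB97M-V in def2-TZVPD. In a polar solvent, which stabilises the halide ion, such an alkylation as a rule runs downhill; the uphill reaction energy holds for the gas phase.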